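I start from the drawing: `Clc1ccc([N:6]=[N+:2]=[N-:5])cc1.C[C:3]#[CH:7]>>C[c:3]1[n:6](-c2ccc(Cl)cc2)[n:2][n:5][cH:7]1`. The forecaster reasoned that the para-chlorophenyl group would pull mildly on the azide. It thought that the methyl group on the alkyne would push only weakly. Before going further, I fix what the step is and who takes part.

As drawn, from left to right, this step is a 1,3-dipolar cycloaddition of an azide to an alkyne. Partner A is `[N-:5]=[N+:2]=[N:6]c1ccc(Cl)cc1`, which bears N2, N5 and N6, and partner B is `[CH:7]#[C:3]C`, which bears C3 and C7.

Now I read the labels. N6 carries the aryl ring. N2 sits in the middle of the azide and bears the formal positive charge. N5 is the terminal nitrogen and bears the formal negative charge. C3 carries the methyl group. C7 carries the hydrogen. C3 and C7 share the triple bond. Two bonds form, N6-C3 and N5-C7. The product ring has five atoms. That much is settled by the drawing alone.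

Next comes the forecast for the barrier. The forecaster reasoned that neither partner would be strongly polarized. It expected the frontier gaps in both directions to be comparable. The methyl group would land beside the aryl-bearing nitrogen N6. The forecaster thought that this placement would add a small cost to the barrier.

Then the forecast for the geometry. The forecaster mistook N5 for the more nucleophilic end of the azide, which is in fact the aryl-bearing N6. It reasoned that C7 would be the more accessible and more electrophilic alkyne carbon, though the latter is probably mistaken, as the methyl group makes C7 the more electron-rich one. It expected N5-C7 to be the shorter of the two forming bonds at the transition state. Both distances should stay clearly beyond their final values. The heavy-atom frameworks should stay close to their starting shapes. The forecaster concluded that a strongly exothermic step should have an early transition state.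

Now I turn to the calculation. The saddle point carries a single imaginary frequency of 419i cm-1. Along the path the bonds change in one stage.

I take the lengths one bond at a time. The optimised structure has an N6-C3 distance of 2.29 Å at the transition state. The forecast of 2.32 Å for N6-C3 is 0.03 Å longer than the calculated value and counts as a hit. I move to the other forming bond. The same structure has an N5-C7 distance of 2.08 Å. The forecast of 2.20 Å for N5-C7 is 0.12 Å longer than the calculated value and counts as a hit. For comparison, the path ends with an N6-C3 distance of 1.37 Å at the product end of the path and an N5-C7 distance of 1.36 Å.

Lengths alone do not finish the job, so I want bond orders next. Charges are IAO charges and bond orders are Wiberg bond orders in the IAO basis, at B3LYP-D3(BJ)/def2-SVP. For the forming bonds, the saddle point has an N6-C3 bond order of 0.23 at the transition state and an N5-C7 bond order of 0.35. Inside the partners I read an N6-N2 bond order of 1.41, an N2-N5 bond order of 2.10 and a C3-C7 bond order of 2.52.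

How far along is each forming bond? N6-C3 stands at 19% of its change in bond order. Likewise, N5-C7 stands at 26% of its change in bond order. On average the two forming bonds stand at 22% of their change in bond order. The blind forecast that the transition state would be early holds: this is an early transition state.

That leaves the energy, and I commit to one convention for it. Here the level is PBE0-D3(BJ)/def2-TZVP//B3LYP-D3(BJ)/def2-SVP in the gas phase, energies are told in electronic energy and a barrier is measured from the separated molecules, save where something else is named. The whole step delivers a -73.0 kcal/mol reaction energy in electronic energy between the separate, relaxed molecules of the two sides at PBE0-D3(BJ)/def2-TZVP//B3LYP-D3(BJ)/def2-SVP in the gas phase.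

What does reaching the saddle point cost each molecule? Partner A needs 19.7 kcal/mol of electronic energy to distort partner A into its transition-state shape at B3LYP-D3(BJ)/def2-SVP in the gas phase. Partner B needs 8.2 kcal/mol of electronic energy to distort partner B into its transition-state shape at B3LYP-D3(BJ)/def2-SVP in the gas phase. Against those costs stands an electronic interaction energy of -13.7 kcal/mol between the two distorted partners at the transition state at B3LYP-D3(BJ)/def2-SVP in the gas phase.

Last question: how high is the climb? Level after level on the same structures (the saddle point and the minima on both sides, from B3LYP-D3(BJ)/def2-SVP), the barrier in electronic energy above the separated molecules in the gas phase reads 14.3 kcal/mol at B3LYP-D3(BJ)/def2-SVP, 14.3 kcal/mol at PBE0-D3(BJ)/def2-SVP, 20.2 kcal/mol at ωB97M-V/def2-TZVP, 19.7 kcal/mol at ωB97X-D/6-311+G(d,p) and 16.9 kcal/mol at PBE0-D3(BJ)/def2-TZVP. The blind forecast of 20.0 kcal/mol for the barrier in electronic energy above the separated molecules at PBE0-D3(BJ)/def2-TZVP//B3LYP-D3(BJ)/def2-SVP in the gas phase lies 3.1 kcal/mol over the calculated value.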